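The bonds to be made and broken, by their atom labels, can be read straight off the reaction as drawn: `[CH:9]#[N+:7][NH-:1].CC(C)[C:2](C)=[CH2:8]>>CC(C)[C@:2]1(C)[NH:1][N:7]=[CH:9][CH2:8]1`. As drawn, from left to right, this step is a 1,3-dipolar cycloaddition of a nitrile imine to an alkene.

Two bonds have to be made: C9-C8 and N1-C2. Nothing on the drawing comes apart completely; what gives way is multiple bonding. C9-N7 drops to a double bond, and C8-C2 drops to a single bond.

Take the two molecules in turn. The nitrile imine `[CH:9]#[N+:7][NH-:1]` is a chain of three atoms, C9, N7 and N1. C9 carries one hydrogen and is triple-bonded to N7. N7 carries the formal positive charge and has no hydrogen. N1 carries one hydrogen and the formal negative charge.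

The alkene `[CH2:8]=[C:2](C)C(C)C` has its double bond between C8 and C2. C8 is a bare methylene end, with two hydrogens and nothing else. C2 is the substituted end: it carries a methyl group and an isopropyl group, and no hydrogen. None of the bonds inside those two groups is among the bonds that change.

The drawing pairs the ends this way: C9, the carbon end of the chain, joins the methylene carbon C8, and N1, the nitrogen end, joins the substituted carbon C2.

The product `CC(C)[C@@:2]1(C)[CH2:8][CH:9]=[N:7][NH:1]1` is a neutral five-membered ring of C2, N1, N7, C9 and C8, with the formal charges gone. C2 is now a stereocentre, drawn with one configuration, and bears the methyl group, the isopropyl group, N1 and C8. N1 keeps its hydrogen, C9 keeps its hydrogen and is double-bonded to N7, and C8 is a ring methylene.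

Gas phase, electronic energies, barriers from the separated molecules; the geometries come from B3LYP-D3(BJ)/def2-SVP. The barrier of this step: 4.5 kcal/mol at B3LYP-D3(BJ)/def2-SVP; 8.3 kcal/mol at ωB97M-V/def2-TZVP; the move, +3.8 kcal/mol. Of its class 173 steps are computed alike: for them that move has a median of +3.7 kcal/mol, and eight of ten lie between +3.0 kcal/mol and +5.3 kcal/mol: this step lies inside that span. In eight of ten or more of these steps the class's median, added to the barrier at B3LYP-D3(BJ)/def2-SVP, gave the barrier at ωB97M-V/def2-TZVP to within 1.6 kcal/mol: on a next step of the class computed alike allow for that much. For this step the sum is 8.2 kcal/mol and the barrier at ωB97M-V/def2-TZVP 8.3 kcal/mol: 0.1 kcal/mol apart, within the allowance; without the median added the miss is 3.8 kcal/mol; this step is itself among the 173 steps counted.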